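`C[B:4](C)[O:3][C:1](C1CC1)=[CH2:2].C[CH:6]=[O:8]>>C[B:4](C)[O:8][C@H:6](C)[CH2:2][C:1](C1CC1)=[O:3]`

`COC[C:1](=[CH2:2])[O:3][B:4](C)C.C[CH:6]=[O:8]>>COC[C:1]([CH2:2][C@H:6](C)[O:8][B:4](C)C)=[O:3]`

The pair shown is made of two reactions of a single class: each time, from left to right as drawn, an aldol addition of a boron enolate to an aldehyde over a ring of six in which boron passes from the enolate's oxygen to the aldehyde's.

The cyclopropyl member and the methoxymethyl member have the same aldehyde on the left-hand side, with its carbonyl bond between C6 and O8. Beside it stands a boron enolate, with a double bond between C1 and C2 and a dimethylboron group on O3, the oxygen attached to C1. The right-hand side of each reaction is a single molecule: a ketone with its carbonyl bond between C1 and O3, and a dimethylboron group on O8. The right-hand side has two bonds that the left-hand side lacks, C2-C6 and B4-O8, and O3-B4 is gone. C2-C1 drops to a single bond, O8-C6 drops to a single bond, and C1-O3 rises to a double bond. The one group that is changed stands on C1 on each side: a cyclopropyl ring in the cyclopropyl member, and a methoxymethyl group, joined through its methylene carbon, in the methoxymethyl member. It therefore sits on an atom whose bonds change, next to C2 and O3 across C1. On the left-hand side B4 stands two bonds from C1, and C6 and O8 belong to the other molecule; on the right-hand side C6 stands two bonds from C1, O8 three and B4 four.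

Gas phase and electronic energy are common to the four reaction energies; reactants and products keep the structures optimised at B3LYP-D3(BJ)/def2-SVP, at whichever level their energy is computed; two reaction energies within 1.0 kcal/mol of each other are too close to call; otherwise the more negative one is named as the lower; one definition serves both members: right-hand side less left-hand side, taken between the separate, relaxed molecules of the two sides. For the reaction energy at B3LYP-D3(BJ)/def2-SVP the calculation returns -33.1 kcal/mol for the cyclopropyl member and -31.0 kcal/mol for the methoxymethyl member, so that the cyclopropyl member lies 2.1 kcal/mol lower. At ωB97M-V/def2-TZVP the cyclopropyl member shows a reaction energy of -32.0 kcal/mol, the methoxymethyl member one of -29.9 kcal/mol, so that the cyclopropyl member lies 2.1 kcal/mol lower. The difference, the methoxymethyl member's reaction energy less the cyclopropyl member's, is what a formal exchange would cost or give: the methoxymethyl member's reaction forwards together with the cyclopropyl member's backwards. On going from B3LYP-D3(BJ)/def2-SVP to ωB97M-V/def2-TZVP the reaction energy of the cyclopropyl member shifts by +1.1 kcal/mol, the one of the methoxymethyl member by +1.1 kcal/mol: the difference stays at +2.1 kcal/mol, the same to the tenth. Within the class (43 counted pairs from 38 reactions), a reaction energy shifts by 1.4 kcal/mol in the median, a difference by 0.3 kcal/mol (sizes only); eight in ten differences change by 0.8 kcal/mol at most; of 29 pairs with a lower member at B3LYP-D3(BJ)/def2-SVP, that member is still the lower at ωB97M-V/def2-TZVP in 27, the other one in none, and the call is too close in 2; the pairs counted for the class include this pair. If a further pair from the class is to be judged, the difference at ωB97M-V/def2-TZVP can be put equal to the one at B3LYP-D3(BJ)/def2-SVP, a rule that is off by 0.8 kcal/mol or less eight times out of ten; the lower member stays the lower in 27 of 29 pairs that can be ranked; a difference changes by 0.3 kcal/mol in the median, a reaction energy on its own shifts by 1.4 kcal/mol: at least twice as much; whether either level is right in itself, these counts do not say. In this pair the difference is the same to the tenth at both settings, within the rule's 0.8 kcal/mol; and the cyclopropyl member keeps the lower reaction energy from B3LYP-D3(BJ)/def2-SVP to ωB97M-V/def2-TZVP.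

How often such an estimate holds was counted on some computed cases of the class; for further cases it may hold less often.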